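Both reactions start from the same diene, `[CH2:9]=[CH:5][C:1](=[CH2:2])C`, which has a methyl group on C1. One partner is the aldehyde `[O:4]=[CH:6]Cc1cccc(F)c1`, whose carbonyl carbon C6 bears a hydrogen and a methylene, and that methylene carries the 3-fluorophenyl group. The reaction as drawn is `C[C:1]([CH:5]=[CH2:9])=[CH2:2].Fc1cccc(C[CH:6]=[O:4])c1>>C[C:1]1=[CH:5][CH2:9][C@H:6](Cc2cccc(F)c2)[O:4][CH2:2]1`. C9-C6 forms, C2-O4 forms, and a six-membered ring closes. C6-O4 drops to a single bond, C9-C5 and C1-C2 drop to single bonds, and C5-C1 rises to a double bond. In the other member, `C[C:1]([CH:5]=[CH2:9])=[CH2:2].CN(C)C(=O)C[CH:6]=[O:4]>>CN(C)C(=O)C[C@H:6]1[CH2:9][CH:5]=[C:1](C)[CH2:2][O:4]1`, the same methylene carries the dimethylcarbamoyl group in place of the aryl ring. The varied group sits on no reacting atom: it stands one atom away from C6, which gains a bond. Everything else in the two drawings is alike.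

The forecaster reasoned that the diene would act as the electron-rich side and the aldehyde as the electron-poor side. A group that made the carbonyl more electrophilic should lower the barrier. The forecaster reasoned that both groups would act mainly through their inductive pull. The forecaster judged that the amide carbonyl would pull density from the aldehyde carbon more strongly than the fluorinated ring. The forecaster expected the dimethylcarbamoyl member to have the lower barrier. The forecaster reasoned that a remote group should separate the two barriers only weakly.

Unless something else is named, an energy here is an electronic energy at ωB97M-V/def2-TZVP on geometries from B3LYP-D3(BJ)/def2-SVP in the gas phase and a barrier is counted from the separated molecules. On the order of the two barriers: the blind forecast that the dimethylcarbamoyl member would have the lower barrier does not hold: the barrier in electronic energy above the separated molecules at ωB97M-V/def2-TZVP//B3LYP-D3(BJ)/def2-SVP in the gas phase for the dimethylcarbamoyl member, 26.5 kcal/mol, is higher than that for the 3-fluorophenyl member, 24.6 kcal/mol. The blind forecast of 1.5 kcal/mol for the gap by which the dimethylcarbamoyl member would lie below the other, both barriers taken in electronic energy above the separated molecules at ωB97M-V/def2-TZVP//B3LYP-D3(BJ)/def2-SVP in the gas phase, came out 3.4 kcal/mol too large. Across the pair, the barrier in electronic energy above the separated molecules at ωB97M-V/def2-TZVP//B3LYP-D3(BJ)/def2-SVP in the gas phase of the 3-fluorophenyl member lies 1.9 kcal/mol below that of the dimethylcarbamoyl member.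

At the transition state of each member the reacting atoms form a ring of six atoms, and the path is endo. C6 stands beside the methylene that carries the varied group, and the question goes to C9-C6 at that carbon, then to C2-O4 at the oxygen. The bond orders are of Wiberg's kind, in the IAO basis, at B3LYP-D3(BJ)/def2-SVP. How far have these two bonds come at the saddle point? The two members are about the same in the mean share of their change in bond order that the two forming bonds have made, the share of its change in bond order that C9-C6 has made, the share of its change in bond order that C2-O4 has made and the synchronicity, all at the transition state. Along the path, the transition state is central in both members. At the end of the path stands the ring of the product, and the reaction energy in electronic energy between the separate, relaxed molecules of the two sides at ωB97M-V/def2-TZVP//B3LYP-D3(BJ)/def2-SVP in the gas phase for the dimethylcarbamoyl member, -29.3 kcal/mol, and that for the 3-fluorophenyl member, -29.1 kcal/mol, are about the same. One comparison of the barriers remains: the barrier in electronic energy above the separated molecules at B3LYP-D3(BJ)/def2-SVP in the gas phase for the 3-fluorophenyl member, 16.7 kcal/mol, is lower than that for the dimethylcarbamoyl member, 20.4 kcal/mol.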